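Which bonds have to be made and broken in `CC[N+:7](=[CH2:6])[O-:1].N#CC[CH:2]=[CH2:9]>>CC[N:7]1[CH2:6][CH2:9][C@H:2](CC#N)[O:1]1`? Two bonds form, C6-C9 and O1-C2, and none is drawn as breaking outright. The step drawn here, read from left to right, is a 1,3-dipolar cycloaddition of a nitrone to an alkene. Take the left-hand molecule: what does it hold? A methylene carbon, C6, is double-bonded to N7. N7 carries a positive formal charge, an ethyl group and O1, and O1 carries the negative formal charge. And the partner? C9 is a terminal methylene carbon, double-bonded to C2, and C2 bears one hydrogen and a cyanomethyl group. What happens to the two drawn double bonds? C6-N7 drops to a single bond, and C9-C2 drops to a single bond. Which end goes where? C6 joins C9, the end with two hydrogens, and O1 joins C2, the end with the cyanomethyl group. What is new in the product? A five-membered ring of N7, C6, C9, C2 and O1, with both formal charges gone and C2 drawn as a stereocentre.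

One level throughout, B3LYP-D3(BJ)/def2-SVP, gas phase, geometries and harmonic frequencies included; in this class two molecules meet at the saddle point; each barrier is taken from the separated molecules. To the electronic barrier is added the change in zero-point energy, the energy that a molecule's vibrations keep even at absolute zero. For this step the calculation gives 4.0 kcal/mol in electronic energy and 5.6 kcal/mol with zero-point energy: its correction is +1.6 kcal/mol. 319 steps counted for the class: a median correction of +1.6 kcal/mol, four in five between +1.2 kcal/mol and +1.9 kcal/mol; this step's correction lies inside that range. Adding 1.6 kcal/mol to the electronic barrier of each of these steps gave the one with zero-point energy to within 0.4 kcal/mol in at least four cases in five: the margin to keep. For this step the sum is 5.6 kcal/mol, the computed barrier 5.6 kcal/mol: a gap of 0.0 kcal/mol, inside the margin.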